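`C[C:4](C)=[O+:9][O-:8].N#CC(C#N)[SH:5]`

Start with what sits on the atoms that react. C4 carries two methyl groups and a double bond to O9, which bears a formal positive charge and is joined to O8, which bears a formal negative charge. In the other molecule, S5 carries H5 and a carbon with two cyano groups on it. The step as drawn is `C[C:4](C)=[O+:9][O-:8].N#CC(C#N)[SH:5]>>C[C:4](C)([O:9][OH:8])[S:5]C(C#N)C#N`. The step drawn here, read from left to right, is an addition of the S-H bond of a single thiol molecule across a carbonyl oxide, computed in the gas phase. Partner A is `C[C:4](C)=[O+:9][O-:8]`, which bears C4, O8 and O9, and partner B is `N#CC([SH:5])C#N`, which bears S5 and H5.

Now count the changes. Two bonds form and one breaks: C4-S5 forms, O8-H5 forms and S5-H5 breaks, while C4-O9 drops to a single bond. Both new bonds have to come from one encounter of the two partners, and that leaves open questions. Does S5 reach C4 first, or does H5 cross to O8 first? How far apart are these atoms at the top of the path?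

The optimised saddle point has C4-S5 at 3.29 Å and O8-H5 at 1.12 Å and S5-H5 at 1.77 Å at the transition state. For scale, the two ends of the path carry an S5-H5 distance of 1.41 Å at the reactant end of the path and a C4-S5 distance of 1.91 Å at the product end of the path.

How far has each bond come? Bond orders are Wiberg bond orders in the IAO basis, at B3LYP-D3(BJ)/def2-SVP. C4-S5 stands at 10% of its change in bond order at the transition state. Of the two bonds at H5, O8-H5 stands at 58% of its change in bond order and S5-H5 stands at 52% of its change in bond order. At the transition state, O8-H5 is further along than C4-S5. Where on the path does this point lie? On average the three forming and breaking bonds stand at 40% of their change in bond order at the transition state, and the transition state is early.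

Next comes the question any chemist planning a reaction asks: how high is the climb? For the energies, the setting, unless another is named: electronic energy, ωB97M-V/def2-TZVP//B3LYP-D3(BJ)/def2-SVP, the gas phase, with a barrier measured from the separated molecules. The calculation gives a 4.3 kcal/mol barrier at ωB97M-V/def2-TZVP//B3LYP-D3(BJ)/def2-SVP in the gas phase, in electronic energy, above the complex of the two partners. Beside it stands a -12.1 kcal/mol barrier at ωB97M-V/def2-TZVP//B3LYP-D3(BJ)/def2-SVP in the gas phase, in electronic energy, above the separated molecules. Counted from the separated molecules this barrier is negative: the two first bind to a complex 16.4 kcal/mol below them, and the saddle point still lies below where they started.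

What does it cost to bend each partner into shape? The electronic distortion energy of partner B at B3LYP-D3(BJ)/def2-SVP in the gas phase, 28.4 kcal/mol, is larger than that of partner A, 5.4 kcal/mol. Once bent, the pair has an electronic interaction energy of -49.0 kcal/mol between the two distorted partners at the transition state at B3LYP-D3(BJ)/def2-SVP in the gas phase. Which pairing of frontier orbitals lies closer in energy? The gap from the HOMO of partner B to the LUMO of partner A at B3LYP-D3(BJ)/def2-SVP, 6.3 eV, is larger than the gap from the HOMO of partner A to the LUMO of partner B at B3LYP-D3(BJ)/def2-SVP, 4.3 eV.

Where does the step end? For the two sides of the drawn equation, the calculation finds a -44.2 kcal/mol reaction energy at ωB97M-V/def2-TZVP//B3LYP-D3(BJ)/def2-SVP in the gas phase, in electronic energy, between the separate, relaxed molecules of the two sides.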